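Student: What happens in this step, and how high is its barrier: `C(NC[c:4]1c(c2c(o[cH:8]1)cccc2OCC1CCCCC1)=O)c1ccc(cc1)OC.[CH3:3]>>c12cccc(OCC3CCCCC3)c1C([C:4](CNCc1ccc(cc1)OC)[C@@H:8]([CH3:3])O2)=O`?

Tutor: Let us read the drawing together. C8 carries one hydrogen and is bonded to the ring oxygen. Its neighbour C4 carries the side chain, a methylene group joined to the amine nitrogen, and is also bonded to the carbon of the ring carbonyl group. Both atoms belong to a six-membered ring, fused to a benzene ring that holds the cyclohexylmethoxy group. C3 is the carbon of the methyl radical.

What happens here is an addition of a small carbon radical to a ring carbon of a six-membered aromatic ring.

On the right of the arrow, C8 has four neighbours: its hydrogen, the ring oxygen, C4 and C3. C4 has three neighbours and no hydrogen. One bond forms, C8-C3, and C4-C8 becomes a single bond.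

Two questions on the geometry are open. How long is the new bond at the transition state, and how does the ring bond there compare with the two sides of the step?

For the new bond, the calculation returns a C8-C3 separation of 2.25 Å at the saddle point, beside C8-C3 at 1.53 Å in the path's last minimum. For the ring bond, the optimised structures show C4-C8 measuring 1.33 Å in the path's first minimum, C4-C8 at 1.36 Å at the transition state and C4-C8 at 1.49 Å at the path's product end.

Now the energies: values are gas-phase free energy (low modes treated after Grimme, 1 atm and 298 K), counted from the isolated molecules.

The neural network potential OrbMol v2 supplied the energies and geometries.

How high is the climb to the transition state? The calculation gives a barrier of 16.5 kcal/mol. The path was traced from a single initial conformer.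

And how do the two sides of the step compare? The step comes out with a reaction energy that comes to -15.3 kcal/mol between the isolated, relaxed molecules of both sides. The potential approximates ωB97M-V in def2-TZVPD. The energy of the separated reactants was raised by four tenths of a kcal/mol, to match DFT on like steps.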